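`Fc1ccc([C:6]2=[C:8](Cl)[C:4](=[O:3])[C:5](=[O:2])[O:10]2)cc1>>[O+:2]#[C-:5].Fc1ccc([C:6](=[O:10])[C:8](Cl)=[C:4]=[O:3])cc1`

`CC(C)C[C:6]1=[C:8](Cl)[C:4](=[O:3])[C:5](=[O:2])[O:10]1>>CC(C)C[C:6]([C:8](Cl)=[C:4]=[O:3])=[O:10].[C-:5]#[O+:2]`

As drawn, from left to right, either reaction is a loss of carbon monoxide from a furan-2,3-dione to an alpha-oxoketene.

One group separates the two structures: the substituent on C6, which is a benzene ring bearing fluorine para to C6 in the 4-fluorophenyl member and a branched saturated chain, bound through its methylene carbon, in the isobutyl member. The rest of the reactant is common to both. It is a five-membered ring of C6, C8, C4, C5 and O10, with a carbon-carbon double bond between C6 and C8 and a chlorine atom on C8. C4 is a ketone carbon carrying O3. C5 is the carbonyl carbon of a cyclic ester, carrying O2 and bound to the ring oxygen O10. In both reactions two bonds break, O10-C5 and C5-C4, and no new bond forms between separate atoms. These are the two ring bonds of C5, and the ring opens. C8-C6 drops to a single bond, while O10-C6 and C4-C8 each rise to a double bond and C5-O2 rises to a triple bond. The varied group stands on C6, an atom in neither breaking bond. C6 is directly bonded to O10, an end of the breaking O10-C5 bond, and lies two bonds from C5. The products are carbon monoxide, made up of C5 and O2, and an open-chain molecule. In that molecule, C8 bears the chlorine and links the ketene unit C4-O3 to the new ketone carbon C6, which still carries the varied group.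

Both members' barriers are counted from the reactant at its lowest located minimum; each structure is the one optimised at B3LYP-D3(BJ)/def2-SVP, whatever the level of its energy; the barriers are given in electronic energy, in the gas phase; at 1.0 kcal/mol or less a gap counts as too close to call.

The 4-fluorophenyl member comes to a barrier of 35.4 kcal/mol at B3LYP-D3(BJ)/def2-SVP, the isobutyl member to one of 31.3 kcal/mol: the two lie 4.1 kcal/mol apart, and the isobutyl member has the lower barrier.

At ωB97M-V/def2-TZVP, the 4-fluorophenyl member has a barrier of 33.0 kcal/mol and the isobutyl member one of 31.4 kcal/mol: the isobutyl member has the lower barrier, by 1.6 kcal/mol.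

From B3LYP-D3(BJ)/def2-SVP to ωB97M-V/def2-TZVP the 4-fluorophenyl member's barrier moves by -2.4 kcal/mol and the isobutyl member's by +0.1 kcal/mol: the gap (the isobutyl member's barrier less the 4-fluorophenyl member's) goes from -4.1 kcal/mol to -1.6 kcal/mol and so moves by 2.5 kcal/mol.

Taking the counted pairs of the class together, 345 pairs of 238 reactions, by size, the median move is 0.7 kcal/mol for a barrier and 0.5 kcal/mol for a gap, and eight gaps of ten move by 1.9 kcal/mol or less; among the 196 pairs with a called gap at B3LYP-D3(BJ)/def2-SVP the order is the same at ωB97M-V/def2-TZVP for 171, the other way round for 2 and too close to call for 23; this pair is one of those counted.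

Turning to a further pair of the class, the gap at B3LYP-D3(BJ)/def2-SVP carries over to ωB97M-V/def2-TZVP as it is, within 1.9 kcal/mol in eight cases of ten; against a gap's 0.5 kcal/mol, a barrier's own median move is 0.7 kcal/mol: more, but not twice as much; these numbers leave aside how near either level comes to the truth.

With 2.5 kcal/mol, the move of this pair's gap lies beyond the allowance of 1.9 kcal/mol; the isobutyl member has the lower barrier at B3LYP-D3(BJ)/def2-SVP and at ωB97M-V/def2-TZVP alike: the order holds.

How often such an estimate holds was counted on some computed cases of the class; for further cases it may hold less often.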